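`N=[C:4]=[NH:7].N=[C:8]=[NH:5]`

The bonds at stake are N7-C8, C4-N5, N7-C4 and N5-C8, all in `N=[C:4]=[NH:7].N=[C:8]=[NH:5]>>N=[C:4]1[NH:7][C:8](=N)[NH:5]1`. Steps of two public data sets, computed anew, with the same pattern of forming, breaking and order-changing bonds between the same elements make up its class.

N7-C8 and C4-N5 form, each one joining the carbon of one molecule to a nitrogen of the other. N7-C4 and N5-C8 each drop to a single bond. Nothing breaks outright: the atoms of each starting molecule stay connected.

Both reactants are the same compound, the parent carbodiimide, and the labels are what tell them apart. Each is a chain of three heavy atoms, nitrogen, carbon, nitrogen, held by two cumulated double bonds. In one molecule the central carbon is C4 and the labelled end is N7; in the other the central carbon is C8 and the labelled end is N5. C4 and C8 carry no hydrogen, just their two nitrogens. N7 and N5 each carry one hydrogen and nothing else beyond their carbon. Each carbon also has a second, unlabelled nitrogen with its own hydrogen, double-bonded to that carbon on both sides of the arrow, and it takes no part in the bond changes as drawn. Every atom is neutral as drawn, and every hydrogen stays on the nitrogen it started on.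

New in the product is a four-membered ring of alternating carbon and nitrogen: C4, N7, C8, N5. Each ring carbon now bears three nitrogens, two in the ring and one outside it as an imine, and N7 and N5 each now bear two carbons and their hydrogen.

Geometries from B3LYP-D3(BJ)/def2-SVP; on them electronic energies in the gas phase, barriers from the separated molecules. The barrier of this step: 33.7 kcal/mol at B3LYP/def2-SVP; 30.2 kcal/mol at B3LYP-D3(BJ)/def2-SVP; the move, -3.5 kcal/mol. Its class, 31 steps computed alike, has a median of -6.5 kcal/mol for that change, with eight of ten from -6.9 kcal/mol to -5.5 kcal/mol: this step lies over the upper end of that span. In eight of ten or more of these steps the class's median, added to the barrier at B3LYP/def2-SVP, gave the barrier at B3LYP-D3(BJ)/def2-SVP to within 1.0 kcal/mol: on a next step of the class computed alike allow for that much. For this step the sum is 27.2 kcal/mol and the barrier at B3LYP-D3(BJ)/def2-SVP 30.2 kcal/mol: 3.0 kcal/mol apart, outside the allowance; without the median added the miss is 3.5 kcal/mol; this step is itself among the 31 steps counted.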